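`CO[C:8]([O:6][CH2:2][C:5](c1ccccc1)=[CH2:3])=[S:1]>>CO[C:8](=[O:6])[S:1][CH2:3][C:5](c1ccccc1)=[CH2:2]`

`COC(OC)[C:5](=[CH2:3])[CH2:2][O:6][C:8](OC)=[S:1]>>COC(OC)[C:5]([CH2:3][S:1][C:8](OC)=[O:6])=[CH2:2]`

The two reactions shown share their class: either one, taken from left to right as drawn, is a [3,3] rearrangement of an O-allylic thiono compound to the S-allylic thiolo compound, drawn as one step.

The phenyl member and the dimethoxymethyl member share everything outside one group: the same methoxy group on C8 and the same three-carbon chain of C2, C5 and C3. On the left-hand side of each reaction stands the O-allylic thiono compound: S1 is the end atom on C8, O6 links C8 to C2, and C3 is the methylene end of the chain, double-bonded to C5. On the right-hand side stands the S-allylic thiolo compound: O6 is now the end atom on C8, S1 links C8 to C3, and C2 is the methylene end, double-bonded to C5. The right-hand side has S1-C3 as a new bond, and O6-C2 is lost. C8-O6 rises to a double bond and S1-C8 drops to a single bond. In the chain, C2-C5 rises to a double bond and C5-C3 drops to a single bond. The one changed group is a phenyl ring in the phenyl member and a carbon bearing two methoxy groups in the dimethoxymethyl member. On both sides it sits on C5, itself an atom whose bonds change, and next to C2 and C3.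

Reaction energies are ranked with their signs, the more negative being the lower, and not ranked at 1.0 kcal/mol or less apart; what is compared throughout is the electronic reaction energy in the gas phase; the same structures, those optimised at B3LYP-D3(BJ)/def2-SVP, are used at both levels; either member's reaction energy is a difference between the reactant and the product, each at its lowest located minimum: right-hand side less left-hand side.

The phenyl member's reaction energy at B3LYP-D3(BJ)/def2-SVP amounts to -15.3 kcal/mol, the dimethoxymethyl member's to -13.7 kcal/mol; the difference comes to 1.6 kcal/mol, and the lower value belongs to the phenyl member.

The phenyl member has a reaction energy of -16.6 kcal/mol at ωB97M-V/def2-TZVP, the dimethoxymethyl member one of -15.5 kcal/mol: a difference of 1.1 kcal/mol, and the phenyl member lies lower.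

The dimethoxymethyl member's reaction energy less the phenyl member's equals the energy of an exchange on paper, in which the dimethoxymethyl member's reaction runs forwards and the phenyl member's backwards.

The phenyl member's reaction energy shifts by -1.3 kcal/mol between B3LYP-D3(BJ)/def2-SVP and ωB97M-V/def2-TZVP; the dimethoxymethyl member's shifts by -1.8 kcal/mol; the difference was +1.6 kcal/mol and becomes +1.1 kcal/mol: a change of 0.5 kcal/mol.

From 121 reactions of this class 143 pairs were formed and counted: the median sizes are 1.5 kcal/mol for the shift of a reaction energy and 0.4 kcal/mol for the change of a difference; in eight pairs out of ten the change stays at 0.7 kcal/mol or less; 64 pairs can be ranked at B3LYP-D3(BJ)/def2-SVP, and at ωB97M-V/def2-TZVP the ranking is unchanged in 50, reversed in none and lost, as too close, in 14; that count includes this pair.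

Looking ahead to the next pair of this class, take the difference at ωB97M-V/def2-TZVP to be its value at B3LYP-D3(BJ)/def2-SVP: within 0.7 kcal/mol of that value eight times out of ten; the lower member stays the lower in 50 of 64 pairs that can be ranked; for a single reaction energy the median shift is 1.5 kcal/mol, two times the difference's 0.4 kcal/mol or more; whether either level is right in itself, these counts do not say.

This pair's own difference changes by 0.5 kcal/mol between the two settings, within the rule's 0.7 kcal/mol; at B3LYP-D3(BJ)/def2-SVP as at ωB97M-V/def2-TZVP, the lower reaction energy belongs to the phenyl member.

How often such an estimate holds was counted on some computed cases of the class; for further cases it may hold less often.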